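`C[C@]1(S(C)(=O)=O)C[C@H:6]2[CH:7]=[N:8][C@@H:1]1[N:3]=[N:2]2>>C[C@]1(S(C)(=O)=O)C[CH:6]=[CH:7][N:8]=[CH:1]1.[N:2]#[N:3]`

`CC1(C)C[C@@H:6]2[CH:7]=[N:8][C@H:1]1[N:3]=[N:2]2>>CC1(C)C[CH:6]=[CH:7][N:8]=[CH:1]1.[N:2]#[N:3]`

Each of the two reactions drawn here, read from left to right, is a retro-Diels-Alder loss of dinitrogen from the bridged adduct of an azine and an alkene or allene.

Only one group differs between the two structures: on the same ring carbon, the methylsulfonyl member carries a methylsulfonyl group and a methyl group, and the methyl member carries two methyl groups. Each starting molecule is a bridged bicycle with C1 and C6 as its bridgeheads. Three bridges of two atoms join them: N3 and N2, linked by a double bond; N8 and C7, also linked by a double bond; and two carbons, the substituted ring carbon on the side of C1 and a methylene on the side of C6. In both reactions two bonds break, C6-N2 and N3-C1, and no new bond forms between separate atoms. N2-N3 rises to a triple bond. C6-C7 rises to a double bond, C1-N8 rises to a double bond, and N8-C7 drops to a single bond. The changed group stands on a carbon that keeps all its bonds. That carbon is bonded directly to C1, an atom that loses a bond, and is one methylene away from C6. The products are dinitrogen and a six-membered ring with one nitrogen, which still carries the changed group.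

At 1.0 kcal/mol or less a gap counts as too close to call; the barriers are given in electronic energy, all of them at B3LYP-D3(BJ)/def2-SVP; for either member a barrier is the height above the reactant at its lowest located minimum; each structure is the one optimised in the gas phase, with the solvent model added by a single-point calculation.

In the gas phase, the methylsulfonyl member has a barrier of 6.9 kcal/mol and the methyl member one of 7.5 kcal/mol; the gap, 0.6 kcal/mol, is too close to call.

In a conductor-like polarizable continuum model of acetonitrile the barrier is 8.3 kcal/mol for the methylsulfonyl member and 9.4 kcal/mol for the methyl member: the methylsulfonyl member has the lower barrier, by 1.1 kcal/mol.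

With the change of medium the methylsulfonyl member's barrier moves by +1.4 kcal/mol and the methyl member's by +1.9 kcal/mol; with its sign, as the methyl member's barrier less the methylsulfonyl member's, the gap reads +0.6 kcal/mol and then +1.1 kcal/mol: a move of 0.5 kcal/mol.

Taking the counted pairs of the class together, 416 pairs of 385 reactions, a gap moves by 0.1 kcal/mol in the median where a barrier moves by 1.7 kcal/mol (sizes alone), and by 0.3 kcal/mol or less in eight pairs of ten; the order that is called in the gas phase, in 71 pairs, stands in the conductor-like model of acetonitrile in 44, is turned round in none and is too close to call in 27; this pair is one of those counted.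

With a further pair of the class in view, the gap in the conductor-like model of acetonitrile is estimated as the gap in the gas phase, plus or minus 0.3 kcal/mol in eight cases of ten; against a gap's 0.1 kcal/mol, a barrier's own median move is 1.7 kcal/mol: twice as much or more; these numbers are on the change of medium alone, not on how true the continuum model is.

This pair's gap moves by 0.5 kcal/mol, beyond the allowance of 0.3 kcal/mol; in the gas phase the two are too close to call; in the conductor-like model of acetonitrile the methylsulfonyl member has the lower barrier.

How often such an estimate holds was counted on some computed cases of the class; for further cases it may hold less often.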